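How high is the barrier of this step, and from where exactly do we count it?

Let us begin with the drawing: `Cl/[CH:8]=[CH:2]/[CH:9]=[CH2:4].Clc1ccccc1[CH:6]=[O:5]>>Clc1ccccc1[C@@H:6]1[C@H:8](Cl)[CH:2]=[CH:9][CH2:4][O:5]1`. On the left, the diene carries a chlorine on C8 and ends in a bare methylene group at C4, while C2 and C9 carry only hydrogen. In the aldehyde, C6 is bonded to O5 and to a benzene ring, and that ring has a chlorine on the carbon next to the one bearing C6. As drawn, from left to right, this step is a hetero-Diels-Alder reaction of a diene with a heterodienophile. C8-C6 and C4-O5 form as new bonds. C6-O5, C8-C2 and C9-C4 drop to single bonds, and C2-C9 rises to a double bond. The product is a six-membered ring holding O5, with the chlorine on C8 and the aryl group on C6.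

What could one foresee from these structures alone? The forecaster reasoned that a carbon-oxygen double bond would be a poor partner for a plain diene. The forecaster reasoned that the step ran with no catalyst and no strong activating groups, and that the aryl ring would lose its conjugation with the carbonyl. The forecaster concluded that these features would make the climb a hard one. For the end of the path, the forecaster argued that the new carbon-oxygen single bond would be relatively weak and would replace a strong carbonyl pi bond. The forecaster thought the cis arrangement of aryl group and chlorine would cost the product ring energy. The forecaster concluded that the reaction would be only moderately downhill.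

Now to the calculation, where the transition state is endo and its reacting atoms form a ring of six atoms. From here on, unless the sentence names something else, read every energy as electronic energy at ωB97M-V/def2-TZVP on geometries from B3LYP-D3(BJ)/def2-SVP in the gas phase and every barrier as measured from the separated molecules. The saddle point stands at a barrier that comes to 25.8 kcal/mol above the separated molecules, in electronic energy at ωB97M-V/def2-TZVP//B3LYP-D3(BJ)/def2-SVP in the gas phase. The blind forecast of 30.0 kcal/mol for the barrier in electronic energy above the separated molecules at ωB97M-V/def2-TZVP//B3LYP-D3(BJ)/def2-SVP in the gas phase proved 4.2 kcal/mol too high.

Next, the zero of the count. The two partners can first settle into a complex, and from that minimum the calculation gives a barrier that comes to 29.8 kcal/mol above the complex of the two partners, in electronic energy at ωB97M-V/def2-TZVP//B3LYP-D3(BJ)/def2-SVP in the gas phase. The complex is thus a starting point of its own. Counted from the complex of the two partners the barrier in electronic energy at B3LYP-D3(BJ)/def2-SVP in the gas phase is 5.7 kcal/mol higher than counted from the separated molecules. The depth of the complex is no sharp number here: in a double-zeta basis close partners borrow each other's basis functions, and that lowers both the complex and the transition state by a few kcal/mol against the separated molecules.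

Now hold the structures fixed and change the method. Keeping the structures of the saddle point and of the minima on both sides as B3LYP-D3(BJ)/def2-SVP gave them, the barrier in electronic energy above the separated molecules in the gas phase is 19.6 kcal/mol at B3LYP-D3(BJ)/def2-SVP, 23.8 kcal/mol at B3LYP-D3(BJ)/def2-TZVP, 24.5 kcal/mol at ωB97X-D/def2-SVP and 25.8 kcal/mol at ωB97M-V/def2-TZVP. Two of those values can also be read as shifts. Set against B3LYP-D3(BJ)/def2-SVP, B3LYP-D3(BJ)/def2-TZVP//B3LYP-D3(BJ)/def2-SVP raises the barrier, counted from the separated molecules, by 4.2 kcal/mol; both barriers are in electronic energy in the gas phase. Likewise, set against B3LYP-D3(BJ)/def2-SVP, ωB97X-D/def2-SVP//B3LYP-D3(BJ)/def2-SVP raises the barrier, counted from the separated molecules, by 4.9 kcal/mol; both barriers are in electronic energy in the gas phase.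

Last comes the medium, with two continuum models for each of two solvents. At B3LYP-D3(BJ)/def2-SVP, in electronic energy, a conductor-like polarizable continuum model of toluene in place of the gas phase moves the barrier, counted from the separated molecules, by 0.5 kcal/mol: the two values count as about the same; at B3LYP-D3(BJ)/def2-SVP, in electronic energy, the SMD (solvation model based on density) continuum model of toluene in place of the gas phase moves the barrier, counted from the separated molecules, by 0.7 kcal/mol: the two values count as about the same. Then the second solvent: at B3LYP-D3(BJ)/def2-SVP, in electronic energy, a conductor-like polarizable continuum model of acetonitrile in place of the gas phase moves the barrier, counted from the separated molecules, by 0.8 kcal/mol: the two values count as about the same; at B3LYP-D3(BJ)/def2-SVP, in electronic energy, the SMD (solvation model based on density) continuum model of acetonitrile in place of the gas phase moves the barrier, counted from the separated molecules, by 0.2 kcal/mol: the two values count as about the same.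

Where does the step lead? The path ends with a reaction energy of -13.4 kcal/mol between the minima at the two ends of the path, in electronic energy at ωB97M-V/def2-TZVP//B3LYP-D3(BJ)/def2-SVP in the gas phase. Its companion is a reaction energy of -9.8 kcal/mol between the minima at the two ends of the path, in electronic energy at B3LYP-D3(BJ)/def2-SVP in the gas phase. The two sides differ by a reaction energy of -26.5 kcal/mol between the separate, relaxed molecules of the two sides, in electronic energy at ωB97M-V/def2-TZVP//B3LYP-D3(BJ)/def2-SVP in the gas phase. The blind forecast of -16.0 kcal/mol for the reaction energy in electronic energy between the separate, relaxed molecules of the two sides at ωB97M-V/def2-TZVP//B3LYP-D3(BJ)/def2-SVP in the gas phase proved 10.5 kcal/mol too high.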